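Look at the reactant, `C=[C:5](/[N:1]=[CH:3]\C)[NH:7]C`, and ask what sits on the reacting atoms. C5 carries a terminal methylene group by a double bond, and it is joined to two nitrogens, N1 and N7. N7 bears one hydrogen and one methyl group. N1 is doubly bonded to C3, and C3 carries a hydrogen and a methyl group. Now the product, `[CH2-][C:5]1=[N:1][C@H:3](C)[N@@H+:7]1C`. What is new? N7-C3 forms, so a ring of four atoms closes: N7, C5, N1 and C3. In the drawing the hydrogen stays on N7, which now has a positive formal charge, and the methylene carbon outside the ring has a negative one. The whole change with labels is `C=[C:5](/[N:1]=[CH:3]\C)[NH:7]C>>[CH2-][C:5]1=[N:1][C@H:3](C)[N@@H+:7]1C`.

What would you expect from these drawings alone? A forecaster who saw only the structures reasoned that a neutral molecule would turn into a small ring with separated charges and no surroundings to steady them. It reasoned that the product should therefore lie high above the reactant and that the barrier should be high as well. The forecaster argued that the transition state should then look like the product, with the ring all but closed. The forecaster held that only one bond is made, so the energy should go up to a single maximum with no hidden second event.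

Now we walk the path, and you keep your eye on the distance between N7 and C3. Two conventions come before any value. On the energies, energies are given in electronic energy at B3LYP-D3(BJ)/def2-SVP in the gas phase, unless something else is named, and a barrier is counted from the minimum at the reactant end of the path. On the electronic measures, charges are IAO charges and bond orders are Wiberg bond orders in the IAO basis.

Where do the two atoms stand near the start of the stretch? The calculation gives this much: at 2% of the stretch of the path in which the bonds change the electronic energy at B3LYP-D3(BJ)/def2-SVP in the gas phase is 29.1 kcal/mol above the minimum at the reactant end of the path, with N7-C3 at 2.36 Å (bond order 0.06).

Where is the top? According to the calculation, the transition state comes at 70% of the stretch of the path in which the bonds change. On its position, the blind forecast that the transition state would be late holds: judged by how far the bond changes have come, the transition state is late.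

How high is that top? The calculation gives a 52.6 kcal/mol barrier in electronic energy above the minimum at the reactant end of the path at B3LYP-D3(BJ)/def2-SVP in the gas phase. A second treatment on the same geometries gives a 51.3 kcal/mol barrier in electronic energy above the minimum at the reactant end of the path at ωB97M-V/def2-TZVP//B3LYP-D3(BJ)/def2-SVP in the gas phase. On the height, the blind forecast of 40.0 kcal/mol for the barrier in electronic energy above the minimum at the reactant end of the path at B3LYP-D3(BJ)/def2-SVP in the gas phase came out 12.6 kcal/mol too low.

Next, look beyond the top, close to the product end, and again at N7 and C3. There the calculation finds that at 96% of the stretch of the path in which the bonds change the electronic energy at B3LYP-D3(BJ)/def2-SVP in the gas phase is 49.9 kcal/mol above the minimum at the reactant end of the path, with N7-C3 at 1.66 Å (bond order 0.78).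

One question is left: does the bond change come in a single sweep? On the shape of the path, the blind forecast that the path would run in one stage holds: along the path the bonds change in one stage.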